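In `CC(=O)[N-:2]/[N+:1](C)=[N:4]/C.c1cc([C:5]#[CH:9])co1>>CC(=O)[N:2]1[N:1](C)[N:4](C)[CH:9]=[C:5]1c1ccoc1`, an acetyl group sits on N2, which carries the formal negative charge. N1 carries the formal positive charge and a methyl group, and N4 carries a second methyl group. On the alkyne, C5 bears a furan ring and C9 bears a hydrogen.

The step drawn here, read from left to right, is a 1,3-dipolar cycloaddition of an azimine to an alkyne.

Which bonds have to change? N2-C5 and N4-C9 are the two new bonds, and a five-membered ring closes. N4-N1 drops to a single bond. C9-C5 is drawn triple on the left and double on the right.

How high is the barrier to this change, and how much does the number depend on the level? The saddle point and the minima on both sides were optimised at B3LYP-D3(BJ)/def2-SVP, and every other level here is a single point on those geometries. What follows is electronic energy at B3LYP-D3(BJ)/def2-SVP in the gas phase wherever nothing else is named, with each barrier counted from the separated molecules. The calculation finds a barrier in electronic energy above the separated molecules at B3LYP-D3(BJ)/def2-SVP in the gas phase that comes to 7.6 kcal/mol.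

What do the other levels give for this same saddle point? The series opens with a barrier in electronic energy above the separated molecules at B3LYP/6-31G(d)//B3LYP-D3(BJ)/def2-SVP in the gas phase that comes to 16.2 kcal/mol. Beside it stands a barrier in electronic energy above the separated molecules at B3LYP-D3(BJ)/6-31G(d)//B3LYP-D3(BJ)/def2-SVP in the gas phase that comes to 7.2 kcal/mol. A change to another name of level brings a barrier in electronic energy above the separated molecules at PBE0-D3(BJ)/def2-SVP//B3LYP-D3(BJ)/def2-SVP in the gas phase that comes to 6.7 kcal/mol. The next single point yields a barrier in electronic energy above the separated molecules at ωB97X-D/def2-SVP//B3LYP-D3(BJ)/def2-SVP in the gas phase that comes to 11.3 kcal/mol. The series closes with a barrier in electronic energy above the separated molecules at ωB97M-V/def2-TZVP//B3LYP-D3(BJ)/def2-SVP in the gas phase that comes to 15.7 kcal/mol.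

Now the reaction energies. The geometry's own level opens with a reaction energy of -65.9 kcal/mol in electronic energy between the separate, relaxed molecules of the two sides at B3LYP-D3(BJ)/def2-SVP in the gas phase. Next come a reaction energy of -55.7 kcal/mol in electronic energy between the separate, relaxed molecules of the two sides at B3LYP/6-31G(d)//B3LYP-D3(BJ)/def2-SVP in the gas phase and a reaction energy of -64.8 kcal/mol in electronic energy between the separate, relaxed molecules of the two sides at B3LYP-D3(BJ)/6-31G(d)//B3LYP-D3(BJ)/def2-SVP in the gas phase. The remaining three are a reaction energy of -74.2 kcal/mol in electronic energy between the separate, relaxed molecules of the two sides at PBE0-D3(BJ)/def2-SVP//B3LYP-D3(BJ)/def2-SVP in the gas phase, a reaction energy of -72.5 kcal/mol in electronic energy between the separate, relaxed molecules of the two sides at ωB97X-D/def2-SVP//B3LYP-D3(BJ)/def2-SVP in the gas phase and a reaction energy of -63.6 kcal/mol in electronic energy between the separate, relaxed molecules of the two sides at ωB97M-V/def2-TZVP//B3LYP-D3(BJ)/def2-SVP in the gas phase.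

How far does each single point stand from the geometry's own level for the barrier? Taking the levels in the same order, in electronic energy in the gas phase, the change from B3LYP-D3(BJ)/def2-SVP to B3LYP/6-31G(d)//B3LYP-D3(BJ)/def2-SVP raises the barrier, counted from the separated molecules, by 8.6 kcal/mol. For the next level, in electronic energy in the gas phase, the change from B3LYP-D3(BJ)/def2-SVP to B3LYP-D3(BJ)/6-31G(d)//B3LYP-D3(BJ)/def2-SVP moves the barrier, counted from the separated molecules, by 0.4 kcal/mol, which counts as about the same. Then, in electronic energy in the gas phase, the change from B3LYP-D3(BJ)/def2-SVP to PBE0-D3(BJ)/def2-SVP//B3LYP-D3(BJ)/def2-SVP moves the barrier, counted from the separated molecules, by 0.9 kcal/mol, which counts as about the same. Further on, in electronic energy in the gas phase, the change from B3LYP-D3(BJ)/def2-SVP to ωB97X-D/def2-SVP//B3LYP-D3(BJ)/def2-SVP raises the barrier, counted from the separated molecules, by 3.7 kcal/mol. Finally, in electronic energy in the gas phase, the change from B3LYP-D3(BJ)/def2-SVP to ωB97M-V/def2-TZVP//B3LYP-D3(BJ)/def2-SVP raises the barrier, counted from the separated molecules, by 8.1 kcal/mol.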